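`FC(F)(F)[C:9]#[N+:1][S-:8].N#CC[N:7]=[CH2:2]`

A trifluoromethyl group sits directly on C9, the carbon end of the nitrile sulfide `FC(F)(F)[C:9]#[N+:1][S-:8]`, whose three-atom chain runs from C9 through N1 to the terminal sulfur S8. A cyanomethyl group sits on N7, the nitrogen of the imine `N#CC[N:7]=[CH2:2]`, and the other atom of the imine double bond, C2, is an unsubstituted methylene carbon carrying two hydrogens. The product as drawn is `N#CC[N:7]1[C:9](C(F)(F)F)=[N:1][S:8][CH2:2]1`. As drawn, from left to right, this step is a 1,3-dipolar cycloaddition of a nitrile sulfide to an imine.

The nitrile sulfide is drawn with a positive formal charge on N1, a negative formal charge on S8, and a triple bond between C9 and N1. In the imine, N7 and C2 share a double bond. C9-N7 forms between the carbon end of the chain and the imine nitrogen, and S8-C2 forms between the sulfur end and the methylene carbon. No connection between atoms breaks in the drawing; C9-N1 drops to a double bond, and N7-C2 drops to a single bond. The two molecules become one molecule with a five-membered ring holding two nitrogens, two carbons and one sulfur. The product is drawn with no formal charges.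

In this class two molecules become one; each reaction energy is the difference between the separate, relaxed molecules of the two sides: what the product side has, less what the reactant side has; the level is B3LYP-D3(BJ)/def2-SVP in the gas phase, for geometries and harmonic frequencies too. This step has an electronic reaction energy of -51.3 kcal/mol; with zero-point energy it stands at -47.3 kcal/mol: a correction of +4.0 kcal/mol. Zero-point energy is what vibrations hold even at absolute zero; one molecule made from two has more vibrations than the two had together. Over all 22,029 computed steps in which two molecules become one, whatever their class, none larger than 28 non-hydrogen atoms, the correction has a median of +4.5 kcal/mol, and four in five lie between +3.4 kcal/mol and +5.6 kcal/mol; a step of an unknown class can go by this: add 4.5 kcal/mol to its electronic reaction energy, give or take 1.1 kcal/mol. That count is mostly of cycloadditions, though, and a whole class of any kind can lie outside its margin. Set apart as this class, 69 counted steps show a median correction of +3.9 kcal/mol, with +3.4 kcal/mol to +4.7 kcal/mol for four in five; this step's own correction lies inside that range. The reaction energy with zero-point energy of a further step of this class is estimated by its electronic reaction energy plus 3.9 kcal/mol, the margin being 0.8 kcal/mol (how far that range reaches from its median); such a margin covers the correction alone and says nothing of how accurate either reaction energy is. The coarser rule, worked on this step, gives -46.8 kcal/mol where the calculation has -47.3 kcal/mol: 0.5 kcal/mol apart, inside the coarser rule's margin of 1.1 kcal/mol. The class's rule, worked likewise: -51.3 kcal/mol plus 3.9 kcal/mol gives -47.4 kcal/mol, 0.1 kcal/mol from the computed -47.3 kcal/mol, inside the class's margin of 0.8 kcal/mol; here the class's rule comes nearer.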